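In the step `COC(=O)C[Se:3]C.FC(F)(F)[C:4](=[O:6])[O:7][OH:9]>>COC(=O)C[Se@@:3](C)=[O:9].FC(F)(F)[C:4]([OH:6])=[O:7]`, Se3 carries a methyl group and a methylene group that leads on to the ester group. In the other molecule, O9 bears H9 and is joined to O7, and O7 sits on C4, which also holds O6 as its carbonyl oxygen and carries the trifluoromethyl group. The step drawn here, read from left to right, is an oxidation of a selenide to the selenoxide by a peracid. Partner A is `COC(=O)C[Se:3]C`, which bears Se3, and partner B is `[O:6]=[C:4]([O:7][OH:9])C(F)(F)F`, which bears H9, C4, O6, O7 and O9.

The drawing demands that Se3-O9 and H9-O6 form and that O9-H9 and O9-O7 break, so H9 passes from O9 to O6. C4-O6 drops to a single bond, and O7-C4 rises to a double bond. By bond order is meant the Wiberg bond order in the IAO basis, by charge the IAO charge, at B3LYP-D3(BJ)/def2-SVP. Do the four forming and breaking bonds change in one event, and which of them moves at the outset? The path runs in one stage. The optimised saddle point has a single imaginary frequency of 257i cm-1 and lengths of 2.42 Å for Se3-O9 and 1.95 Å for H9-O6 and 0.99 Å for O9-H9 and 1.70 Å for O9-O7 at the transition state. The path begins with an O9-O7 distance of 1.43 Å at the reactant end of the path and an O9-H9 distance of 0.99 Å.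

How far has each bond come at this point? Se3-O9 stands at 29% of its change in bond order at the transition state, and O9-O7 stands at 35% of its change in bond order. For the hydrogen, H9-O6 stands at 9% of its change in bond order, and O9-H9 stands at -3% of its change in bond order. As for the sequence, along the path O9-O7 changes before O9-H9, and along the path H9-O6 lags behind Se3-O9. On average the four forming and breaking bonds stand at 17% of their change in bond order at the transition state, and the transition state is early. What moves across the saddle point? Se3-O9 makes up 51% of the stretching of the four forming and breaking bonds in the imaginary mode, and O9-O7 makes up 49% of the stretching of the four forming and breaking bonds in the imaginary mode.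

Which partner gives electrons? Partner A has given up 0.33 e of charge at the transition state. On the selenium atom, a charge of 0.15 e on Se3 at the reactant end of the path stands beside a charge of 0.40 e on Se3 at the transition state. Which pair of frontier orbitals lies closer? The gap from the HOMO of partner B to the LUMO of partner A at B3LYP-D3(BJ)/def2-SVP, 8.2 eV, is larger than the gap from the HOMO of partner A to the LUMO of partner B at B3LYP-D3(BJ)/def2-SVP, 4.3 eV.

The energies come next. What follows is free energy (low modes after Grimme, 1 M) at ωB97M-V/def2-TZVP on geometries from B3LYP-D3(BJ)/def2-SVP in the gas phase, with each barrier counted from the separated molecules, wherever nothing else is named. What does it cost to bend each partner into shape? The electronic distortion energy of partner A at B3LYP-D3(BJ)/def2-SVP in the gas phase, 4.7 kcal/mol, is smaller than that of partner B, 13.9 kcal/mol. Against this cost stands an electronic interaction energy of -21.8 kcal/mol between the two distorted partners at the transition state at B3LYP-D3(BJ)/def2-SVP in the gas phase. How high is the step, and where does it end? The calculation gives a barrier that comes to 17.8 kcal/mol above the separated molecules, in free energy (low modes after Grimme, 1 M) at ωB97M-V/def2-TZVP//B3LYP-D3(BJ)/def2-SVP in the gas phase. The computed end of the step lies at a reaction energy that comes to -32.1 kcal/mol between the separate, relaxed molecules of the two sides, in free energy (low modes after Grimme, 1 M) at ωB97M-V/def2-TZVP//B3LYP-D3(BJ)/def2-SVP in the gas phase.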